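`C[S:9]C.Fc1ccc([CH2:5][Cl:4])cc1`

The sulfur S9 carries two methyl groups, and the methylene carbon C5 carries Cl4 and a benzene ring with a fluorine para to C5, as drawn in `C[S:9]C.Fc1ccc([CH2:5][Cl:4])cc1>>C[S+:9](C)[CH2:5]c1ccc(F)cc1.[Cl-:4]`. As drawn, from left to right, this step is a bimolecular alkylation of a sulfide by an alkyl halide to a sulfonium salt. The bond S9-C5 forms and the bond C5-Cl4 breaks. The left side holds two neutral molecules, and the right side holds a cation and a chloride anion.

From these structures alone, the forecaster reasoned that the polar continuum would be essential to both the barrier and the overall energy. It reasoned that a neutral sulfide would be a soft and only moderately strong nucleophile, and that the transition state would lie higher than with a charged nucleophile. Overlap of the ring with the forming and breaking partial bonds should lower the barrier relative to a simple primary alkyl chloride. The para fluorine was thought to be a weak modulator whose effects would largely cancel. The departing chloride should be well stabilized by the continuum. The forecaster expected a barrier a little above that of an amine toward the same substrate because sulfur would be the poorer donor. For the overall energy, the forecaster reasoned that the continuum would stabilize the ions without making the separation strongly favorable. The forecaster judged that the sulfur-carbon bond formed would be somewhat weaker than the carbon-chlorine bond broken. The forecaster concluded that the reaction would be almost thermoneutral and slightly downhill.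

The level is ωB97M-V/def2-TZVP//B3LYP-D3(BJ)/ma-def2-SVP (with p functions on hydrogen) in a conductor-like polarizable continuum model of acetonitrile and the energies are given in electronic energy, unless something else is named; a barrier is counted from the separated molecules; the geometries were optimised in that medium too. The calculation finds a 16.3 kcal/mol barrier in electronic energy above the separated molecules at ωB97M-V/def2-TZVP//B3LYP-D3(BJ)/ma-def2-SVP (with p functions on hydrogen) in a conductor-like polarizable continuum model of acetonitrile. The blind forecast of 23.0 kcal/mol for the barrier in electronic energy above the separated molecules at ωB97M-V/def2-TZVP//B3LYP-D3(BJ)/ma-def2-SVP (with p functions on hydrogen) in a conductor-like polarizable continuum model of acetonitrile came out 6.7 kcal/mol too high.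

That figure is only the first of several for one saddle point. Zero-point energy is the vibrational energy that a molecule keeps even at absolute zero. Bringing in this term gives a 16.3 kcal/mol barrier in electronic energy with zero-point energy above the separated molecules at ωB97M-V/def2-TZVP//B3LYP-D3(BJ)/ma-def2-SVP (with p functions on hydrogen) in a conductor-like polarizable continuum model of acetonitrile. The next kind of energy supplies a 16.6 kcal/mol barrier in enthalpy above the separated molecules at ωB97M-V/def2-TZVP//B3LYP-D3(BJ)/ma-def2-SVP (with p functions on hydrogen) in a conductor-like polarizable continuum model of acetonitrile. Passing to free energy, the computed value is a 27.0 kcal/mol barrier in free energy (harmonic, 1 atm) above the separated molecules at ωB97M-V/def2-TZVP//B3LYP-D3(BJ)/ma-def2-SVP (with p functions on hydrogen) in a conductor-like polarizable continuum model of acetonitrile. The other treatment of the low modes gives a 28.0 kcal/mol barrier in free energy (low modes after Grimme, 1 atm) above the separated molecules at ωB97M-V/def2-TZVP//B3LYP-D3(BJ)/ma-def2-SVP (with p functions on hydrogen) in a conductor-like polarizable continuum model of acetonitrile. With the standard state changed, the harmonic treatment gives a 25.1 kcal/mol barrier in free energy (harmonic, 1 M) above the separated molecules at ωB97M-V/def2-TZVP//B3LYP-D3(BJ)/ma-def2-SVP (with p functions on hydrogen) in a conductor-like polarizable continuum model of acetonitrile. The same change of standard state, applied to the other treatment, gives a 26.1 kcal/mol barrier in free energy (low modes after Grimme, 1 M) above the separated molecules at ωB97M-V/def2-TZVP//B3LYP-D3(BJ)/ma-def2-SVP (with p functions on hydrogen) in a conductor-like polarizable continuum model of acetonitrile.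

The method can be varied while the geometries stay fixed. The barrier in electronic energy above the separated molecules in a conductor-like polarizable continuum model of acetonitrile, always with the saddle point and the minima on both sides as optimised at B3LYP-D3(BJ)/ma-def2-SVP (with p functions on hydrogen), comes to 4.9 kcal/mol at B3LYP-D3(BJ)/ma-def2-SVP (with p functions on hydrogen), 7.8 kcal/mol at B3LYP-D3(BJ)/def2-TZVP, 15.6 kcal/mol at ωB97X-D/def2-TZVP and 16.3 kcal/mol at ωB97M-V/def2-TZVP.

Three continuum media can then be set against the gas phase. Going from the gas phase to a conductor-like polarizable continuum model of dichloromethane at B3LYP-D3(BJ)/ma-def2-SVP (with p functions on hydrogen), both on the geometries optimised in a conductor-like polarizable continuum model of acetonitrile, in electronic energy, lowers the barrier, counted from the separated molecules, by 9.8 kcal/mol. For the second medium, going from the gas phase to a conductor-like polarizable continuum model of acetonitrile at B3LYP-D3(BJ)/ma-def2-SVP (with p functions on hydrogen), both on the geometries optimised in a conductor-like polarizable continuum model of acetonitrile, in electronic energy, lowers the barrier, counted from the separated molecules, by 11.1 kcal/mol. For the third, going from the gas phase to a conductor-like polarizable continuum model of water at B3LYP-D3(BJ)/ma-def2-SVP (with p functions on hydrogen), both on the geometries optimised in a conductor-like polarizable continuum model of acetonitrile, in electronic energy, lowers the barrier, counted from the separated molecules, by 11.4 kcal/mol.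

What remains is where the step leads. The path ends with a reaction energy in electronic energy between the minima at the two ends of the path at ωB97M-V/def2-TZVP//B3LYP-D3(BJ)/ma-def2-SVP (with p functions on hydrogen) in a conductor-like polarizable continuum model of acetonitrile that comes to -5.9 kcal/mol. The geometry's own method has a reaction energy in electronic energy between the minima at the two ends of the path at B3LYP-D3(BJ)/ma-def2-SVP (with p functions on hydrogen) in a conductor-like polarizable continuum model of acetonitrile that comes to -9.5 kcal/mol. The separated species show a reaction energy in electronic energy between the separate, relaxed molecules of the two sides at ωB97M-V/def2-TZVP//B3LYP-D3(BJ)/ma-def2-SVP (with p functions on hydrogen) in a conductor-like polarizable continuum model of acetonitrile that comes to -2.5 kcal/mol. The blind forecast of -1.0 kcal/mol for the reaction energy in electronic energy between the separate, relaxed molecules of the two sides at ωB97M-V/def2-TZVP//B3LYP-D3(BJ)/ma-def2-SVP (with p functions on hydrogen) in a conductor-like polarizable continuum model of acetonitrile came out 1.5 kcal/mol too high, which counts as a hit.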